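Study notes for later, on this step: `C[Si](C)(C)[N:3]=[N+:8]=[N-:4].COC(=O)OC[C:5]#[CH:6]>>COC(=O)OC[c:5]1[n:3]([Si](C)(C)C)[n:8][n:4][cH:6]1`.

The forecaster reasoned at once that both linear reactants would have to bend out of line before any new bond could form. As drawn, from left to right, this step is a 1,3-dipolar cycloaddition of an azide to an alkyne. Partner A is `C[Si](C)(C)[N:3]=[N+:8]=[N-:4]`, which bears N3, N4 and N8, and partner B is `[CH:6]#[C:5]COC(=O)OC`, which bears C5 and C6.

Reading the drawing: N3 carries the trimethylsilyl group and is joined to N8, and N8 is joined to the terminal N4. C5 is the alkyne carbon that carries the methylene of the carbonate arm, and C6 is the alkyne carbon with the hydrogen. Two bonds form, N3-C5 and N4-C6. They close a five-membered ring of three nitrogens and two carbons: N3, N8, N4, C6 and C5. In the drawn product the trimethylsilyl group on N3 and the carbonate arm on C5 stand on neighbouring ring atoms.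

Now the forecast, from the structures alone. The forecaster judged that the carbonate oxygen stood too far from the alkyne to do much electronically. It reasoned that the silyl group would be only a weak donor. The forecaster expected the silyl group and the carbonate arm to get in each other's way and push the barrier up. The forecaster reasoned that N3 would be the more nucleophilic end of the azide and would reach C5 at a shorter distance than N4 would reach C6. The forecaster thought the same contact between the two groups should keep those distances fairly close. The forecaster expected the strongly exothermic formation of the ring to put the transition state early, with long forming bonds and both partners only slightly bent.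

Now the calculation. Unless the sentence names something else, read every energy as electronic energy with zero-point energy at ωB97M-V/def2-TZVP on geometries from B3LYP-D3(BJ)/def2-SVP in the gas phase and every barrier as measured from the separated molecules. The transition state has a single imaginary frequency of 467i cm-1, and the path runs in one stage.

How do the frontier orbitals line up? Partner A has the HOMO of partner A at -7.1 eV at B3LYP-D3(BJ)/def2-SVP and the LUMO of partner A at 0.0 eV at B3LYP-D3(BJ)/def2-SVP. Partner B has the HOMO of partner B at -7.7 eV at B3LYP-D3(BJ)/def2-SVP and the LUMO of partner B at 0.3 eV at B3LYP-D3(BJ)/def2-SVP. The two possible pairings leave a gap of 7.4 eV from the HOMO of partner A to the LUMO of partner B at B3LYP-D3(BJ)/def2-SVP and a gap of 7.6 eV from the HOMO of partner B to the LUMO of partner A at B3LYP-D3(BJ)/def2-SVP.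

What does reaching the transition state cost each partner? The electronic distortion energy of partner B at B3LYP-D3(BJ)/def2-SVP in the gas phase, 9.6 kcal/mol, is smaller than that of partner A, 20.7 kcal/mol. Against that cost stands an electronic interaction energy of -19.0 kcal/mol between the two distorted partners at the transition state at B3LYP-D3(BJ)/def2-SVP in the gas phase. The 20.7 kcal/mol of electronic energy to distort partner A, the 9.6 kcal/mol of electronic energy to distort partner B and the electronic interaction energy of -19.0 kcal/mol between them add up to the barrier of 11.3 kcal/mol in electronic energy above the separated molecules at B3LYP-D3(BJ)/def2-SVP in the gas phase. The main barrier of these notes is a 19.7 kcal/mol barrier above the separated molecules, in electronic energy with zero-point energy at ωB97M-V/def2-TZVP//B3LYP-D3(BJ)/def2-SVP in the gas phase. The blind forecast of 28.0 kcal/mol for the barrier in electronic energy with zero-point energy above the separated molecules at ωB97M-V/def2-TZVP//B3LYP-D3(BJ)/def2-SVP in the gas phase came out 8.3 kcal/mol too high.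

Next, the geometry of the two forming bonds. The optimised structure has N3-C5 at 2.19 Å at the transition state. The forecast of 2.20 Å for N3-C5 came out 0.01 Å too long, which counts as a hit. The partner bond of the ring comes in with N4-C6 at 2.11 Å. The forecast of 2.30 Å for N4-C6 came out 0.19 Å too long. N3-C5 at the transition state, 2.19 Å, is longer than N4-C6, 2.11 Å. The forecaster's guess that N3-C5 would be the shorter of the two does not hold. For scale, the closed ring has N3-C5 at 1.37 Å at the product end of the path and N4-C6 at 1.36 Å. The whole step comes with a reaction energy of -65.4 kcal/mol between the separate, relaxed molecules of the two sides, in electronic energy with zero-point energy at ωB97M-V/def2-TZVP//B3LYP-D3(BJ)/def2-SVP in the gas phase.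

How far have the bonds come? A note on terms: by bond order is meant the Wiberg bond order in the IAO basis, by charge the IAO charge, at B3LYP-D3(BJ)/def2-SVP. The new bonds show an N3-C5 bond order of 0.29 at the transition state and an N4-C6 bond order of 0.34. The bonds of the azide chain and the alkyne show an N3-N8 bond order of 1.51, an N8-N4 bond order of 2.08 and a C5-C6 bond order of 2.51. N3-C5 has made 23% of its change in bond order, and N4-C6 has made 25% of its change in bond order. The two forming bonds have made 24% of their change in bond order on average. The same structure has a synchronicity of 0.96 at the transition state, and at the transition state, N4-C6 and N3-C5 are about equally far along. The blind forecast that the transition state would be early holds: the transition state is early.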